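Let us begin with what the forecaster could see and what it could not. It had the two structures, the bonds that change, the level and the medium, and it had none of the numbers of the calculation. We put the same drawing on the board: `Cl[C:7]#[N+:4][N-:2]c1ccccc1.C1COC([C:9]#[CH:1])O1>>Cl[c:7]1[n:4][n:2](-c2ccccc2)[c:9](C2OCCO2)[cH:1]1`. The step drawn here, read from left to right, is a 1,3-dipolar cycloaddition of a nitrile imine to an alkyne. Here partner A is `Cl[C:7]#[N+:4][N-:2]c1ccccc1`, which bears N2, N4 and C7, and partner B is `[CH:1]#[C:9]C1OCCO1`, which bears C1 and C9.

Let us read the drawing slowly. In partner A, C7 carries the chlorine and is joined to N4, N4 is joined to N2, and N2 carries the phenyl group. In partner B, C1 is the terminal alkyne carbon with its hydrogen, and C9 carries the dioxolane ring. Two bonds form, C7-C1 and N2-C9, so the atoms C7, N4, N2, C9 and C1 close a five-membered ring.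

Now we follow the forecaster, with only this drawing in hand. The forecaster reasoned that C7 would be the more nucleophilic end of the dipole and that C1 would be the electrophilic end of the alkyne. It expected C7-C1 to be the shorter of the two forming bonds at the transition state and N2-C9 to be clearly longer. The forecaster judged that the alkyne would be only mildly activated by the acetal group. It argued that this and a slight damping of the dipole by the chlorine would make the barrier larger than for an activated alkyne. The forecaster expected an early transition state, with both forming bonds still long. A reactive dipole and a strongly exothermic closure of the ring should place it early. It expected one figure for the barrier from the complex of the two partners and one distance for each forming bond.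

Now we turn to the calculation. Which pair of frontier orbitals lies closer in energy? The gap from the HOMO of partner B to the LUMO of partner A at B3LYP-D3(BJ)/def2-SVP, 4.9 eV, is smaller than the gap from the HOMO of partner A to the LUMO of partner B at B3LYP-D3(BJ)/def2-SVP, 6.7 eV.

Next we want the height of the climb. Unless something else is named, barriers are counted from the complex of the two partners and given in enthalpy, in the gas phase, at PBE0-D3(BJ)/def2-TZVP//B3LYP-D3(BJ)/def2-SVP. For this step the calculation gives a 5.3 kcal/mol barrier above the complex of the two partners, in enthalpy at PBE0-D3(BJ)/def2-TZVP//B3LYP-D3(BJ)/def2-SVP in the gas phase. The blind forecast of 13.5 kcal/mol for the barrier in enthalpy above the complex of the two partners at PBE0-D3(BJ)/def2-TZVP//B3LYP-D3(BJ)/def2-SVP in the gas phase proved 8.2 kcal/mol too high. For the whole step we note a reaction energy that comes to -112.2 kcal/mol between the minima at the two ends of the path, in enthalpy at PBE0-D3(BJ)/def2-TZVP//B3LYP-D3(BJ)/def2-SVP in the gas phase.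

Let us draw the saddle point itself, with its ring of five atoms. The optimised structure has a C7-C1 distance of 2.37 Å at the transition state. The forecast of 2.20 Å for C7-C1 proved 0.17 Å too short. On the other side of the ring we read an N2-C9 distance of 2.56 Å. The forecast of 2.45 Å for N2-C9 proved 0.11 Å too short, which counts as a hit. To put these distances on a scale, we write down a C7-C1 distance of 1.41 Å at the product end of the path and an N2-C9 distance of 1.38 Å.

Distances are one measure, and we want a second. The charges are IAO charges and the bond orders are of Wiberg's kind, in the IAO basis, at B3LYP-D3(BJ)/def2-SVP. We begin with the charges on the two termini of the dipole. For the carbon terminus we set -0.15 e on C7 at the reactant end of the path beside -0.07 e on C7 at the transition state. For the nitrogen terminus we set -0.16 e on N2 at the reactant end of the path beside -0.16 e on N2 at the transition state. Across the two molecules we find a net charge of 0.01 e on partner A at the transition state and a net charge of -0.01 e on partner B at the transition state.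

Then come the bonds that are already drawn. Here we write N4-N2 with a bond order of 1.46 at the transition state, C7-N4 with a bond order of 1.98 and C1-C9 with a bond order of 2.69. Along the path the bonds change in one stage. How far have the two forming bonds come? The saddle point has C7-C1 with a bond order of 0.19 at the transition state and N2-C9 with a bond order of 0.12. C7-C1 has covered 14% of the way to its product bond order, and N2-C9 has covered 10% of the way to its product bond order. The two forming bonds have made 12% of their change in bond order on average. The blind forecast that the transition state would be early holds: the transition state is early.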